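`CCO[C:2](=O)[C@@H:3]1[CH2:5][CH2:7][CH2:4][CH2:1][C@@H:8]1[NH:6]Cc1cc([N+](=O)[O-])c2cccnc2c1O`

The molecule holds a cyclohexane ring and a quinoline, whose benzene and pyridine rings are fused along a shared bond, and a single chain links the cyclohexane to the quinoline. A methylene bridge runs from the oxygen-bearing benzene ring of the quinoline to the secondary amine N6, which sits on C8 of the cyclohexane, and the ethyl ester carbon C2 sits on the neighbouring ring carbon C3. The whole molecule is drawn here: `CCO[C:2](=O)[C@@H:3]1[CH2:5][CH2:7][CH2:4][CH2:1][C@@H:8]1[NH:6]Cc1cc([N+](=O)[O-])c2cccnc2c1O`. The moving part is the ring C3-C5-C7-C4-C1-C8, while the quinoline, with its hydroxyl and nitro groups, hangs from N6 as a passenger. The motion is a cyclohexane ring passing out of its chair. In the chair, C2 on C3 is equatorial and N6 on C8 is axial. The path starts from this chair, which need not be the lower one. The source of the energies and coordinates is OrbMol v2 (a neural network potential).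

The forecaster took the bare ring as the baseline: leaving a chair meant crossing a half-chair-like crest with several eclipsed bonds and ending in a flexible twist-boat about halfway up that climb. N6 was judged to carry some strain from gauche contacts with the hydrogens on its own face, though a nitrogen of this size would pay only a modest penalty. The twist-boat could swing N6 to a pseudo-equatorial place and relieve that strain, which led the forecaster to put the end slightly below its place in the parent ring. At the crest, flattening the ring torsion through C3-C8 would push ester and amine toward eclipsing, whereas flattening on the far side, around C7 and C4, would largely avoid that cost, and the forecaster chose the far-side path and kept the barrier near the parent value. The hydroxyl on the quinoline was expected to stay tied by its hydrogen to the neighbouring ring nitrogen or to N6, with the arm travelling along with N6 at little loss. A weak contact between the hydrogen on N6 and the ester carbonyl was thought able to stretch and survive, adding only a little to the climb.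

The two minima are a chair and a twist-boat. The ring's puckering amplitude is 0.58 Å in the chair, 0.57 Å at the top and 0.77 Å in the twist-boat. Gas-phase electronic energy is meant, counted from the starting form, where nothing else is named. The computation returns an 11.2 kcal/mol barrier in electronic energy and a free energy barrier of 11.0 kcal/mol at 298 K (low modes treated after Grimme). The path began from one starting conformer. The forecast of 10.3 kcal/mol for the barrier in electronic energy ended up 0.9 kcal/mol too low. The end lies 6.1 kcal/mol above the start in electronic energy. The free energy of the step at 298 K comes to 5.8 kcal/mol. For end minus start in electronic energy the forecast was 5.0 kcal/mol, 1.1 kcal/mol too low. The profile closes with 5.1 kcal/mol in electronic energy for the reverse step. The potential was fitted to ωB97M-V with def2-TZVPD. Throughout, N6 and the ester stay bonded to C8 and C3, and the quinoline arm rides along on N6. The other chair lies beyond this step and was left out.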